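The bonds to be made and broken stand in the reaction as drawn: `c1ccc([N-:3][N+:6]#[CH:4])cc1.CO[CH:5]=[CH2:2]>>CO[C@H:5]1[N:3](c2ccccc2)[N:6]=[CH:4][CH2:2]1`. As drawn, from left to right, this step is a 1,3-dipolar cycloaddition of a nitrile imine to an alkene. Two bonds form, C4-C2 and N3-C5. The nitrile imine carries a phenyl group on N3, which has the formal negative charge; N6, next to it, has the formal positive charge and a triple bond to C4, a carbon with one hydrogen. The alkene is methyl vinyl ether: C5 bears the methoxy group and one hydrogen, and C2 is its methylene end. C4-C2 joins the hydrogen-bearing carbon of the nitrile imine to this methylene end, and N3-C5 joins the phenyl-bearing nitrogen to the methoxy-bearing carbon. C2-C5 drops to a single bond; C4-N6, triple on the left, is a double bond on the right. The product is a neutral five-membered ring of N3, N6, C4, C2 and C5, with the formal charges gone; C5 is a stereocentre there, drawn as one enantiomer. A barrier is counted from the separated molecules; the barriers told here are electronic energies, all at B3LYP-D3(BJ)/def2-SVP; every structure stays as optimised in the gas phase; a solvent model changes the energy alone. For this step the calculation gives a barrier of 3.6 kcal/mol in the gas phase and of 4.9 kcal/mol in a conductor-like polarizable continuum model of acetonitrile; that makes a shift of +1.3 kcal/mol. With 217 steps of this class counted, the median shift of the barrier is +2.2 kcal/mol; eight of ten lie between +1.4 kcal/mol and +3.0 kcal/mol; this step is one of the counted; it lies below that span. Turning to a further step of this class, its barrier in the gas phase plus 2.2 kcal/mol stands for the one in the conductor-like model of acetonitrile, in most cases within 0.8 kcal/mol, the farthest that the span runs from its median; the margin takes up the spread of the shift: how near a continuum model comes to a real solvent is another matter. Carried out on this step, the rule gives 3.6 kcal/mol plus 2.2 kcal/mol, that is 5.8 kcal/mol; computed in the conductor-like model of acetonitrile, the barrier is 4.9 kcal/mol, a distance of 0.9 kcal/mol, outside the margin; the barrier in the gas phase, left as it is, lies 1.3 kcal/mol from the value computed in the conductor-like model of acetonitrile.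

How often such an estimate holds was counted on some computed cases of the class; for further cases it may hold less often.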